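`COc1ccc([CH:7]=[N+:9]=[N-:3])cc1.C[C:5]#[CH:8]`

Both members start from the same diazo compound, `COc1ccc([CH:7]=[N+:9]=[N-:3])cc1`, whose carbon end C7 carries one hydrogen and a para-methoxyphenyl ring, and whose chain runs from C7 through N9 to the terminal N3. The methoxy group lies further off on that ring and is the same in both members. The partner is a terminal alkyne: C8 bears a hydrogen, and C5 bears the group that varies, a methyl group in `[CH:8]#[C:5]C` and a bromine in `[CH:8]#[C:5]Br`. The change thus sits directly on a reacting atom. Two bonds form in the step, C7-C8 and N3-C5, and the reacting atoms close a ring of five atoms: C7, N9, N3, C5 and C8. C8-C5 drops to a double bond and C7-N9 drops to a single bond. The varied group stays on C5 in the products, `COc1ccc([C@@H]2C=C(C)N=N2)cc1` and `COc1ccc([C@H]2C=C(Br)N=N2)cc1`.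

From these structures the forecaster reasoned that the methoxy group would feed density into C7 and that the diazo partner would act as the nucleophile. A methyl group on C5 should raise the accepting orbital of the triple bond slightly. Bromine on C5 should lower that orbital and should polarise the triple bond toward an electron-poor C8. The carbon end C7 would then attack C8. The forecaster concluded that the bromo member would have the lower barrier, and it expected a clear gap rather than a marginal one.

Energies are given in electronic energy at ωB97M-V/def2-TZVP//B3LYP-D3(BJ)/def2-SVP in the gas phase, unless something else is named, and a barrier is counted from the separated molecules. The blind forecast that the bromo member would have the lower barrier holds: the barrier in electronic energy above the separated molecules at ωB97M-V/def2-TZVP//B3LYP-D3(BJ)/def2-SVP in the gas phase for the bromo member, 14.6 kcal/mol, is lower than that for the methyl member, 16.9 kcal/mol. Between the two members, the barrier in electronic energy above the separated molecules at ωB97M-V/def2-TZVP//B3LYP-D3(BJ)/def2-SVP in the gas phase of the bromo member lies 2.3 kcal/mol below that of the methyl member. The blind forecast of 3.0 kcal/mol for the gap by which the bromo member would lie below the other, both barriers taken in electronic energy above the separated molecules at ωB97M-V/def2-TZVP//B3LYP-D3(BJ)/def2-SVP in the gas phase, came out 0.7 kcal/mol too large, which counts as a hit.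

The transition states come next. By bond order is meant the Wiberg bond order in the IAO basis, by charge the IAO charge, at B3LYP-D3(BJ)/def2-SVP. For the position along the reaction path, the transition state is early in both members. The varied group stands on C5. The bond to ask about is N3-C5, and then C7-C8 at the other alkyne carbon. How far has each come, and what do the carbons of the new carbon-carbon bond carry? On these points, the two members are about the same in the share of its change in bond order that C7-C8 has made, the share of its change in bond order that N3-C5 has made, the charge on C7 and the charge on C8, all at the transition state.

The contrast lies on the two atoms of N3-C5. At the carbon that bears the varied group, the charge on C5 at the transition state of the methyl member, -0.04 e, is more positive than that at the transition state of the bromo member, -0.21 e. At the nitrogen end of that bond, the charge on N3 at the transition state of the methyl member, -0.11 e, is more negative than that at the transition state of the bromo member, -0.08 e.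

There remains the place where the step ends. On the product side, the reaction energy in electronic energy between the separate, relaxed molecules of the two sides at ωB97M-V/def2-TZVP//B3LYP-D3(BJ)/def2-SVP in the gas phase for the methyl member, -53.6 kcal/mol, is higher than that for the bromo member, -58.4 kcal/mol. Taken at the level of the geometry optimisation, the barrier in electronic energy above the separated molecules at B3LYP-D3(BJ)/def2-SVP in the gas phase for the methyl member, 13.5 kcal/mol, is higher than that for the bromo member, 11.5 kcal/mol.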